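A: Look at the groups around the reacting atoms in `c1(CC)nc2c(nc(C)cc2C)n1Cc1ccc(cc1)[C@H]([CH:4]C)CC.COC(=O)[CH:6]=[CH2:3]>>c1(nc2n(Cc3ccc([C@H]([C@H:4]([CH2:3][CH:6]C(OC)=O)C)CC)cc3)c(CC)nc2c(C)c1)C`. C4 is the radical carbon of the substrate. It bears a methyl group and is bonded to a carbon that carries an ethyl group and the aryl ring. In the methyl acrylate, C6 bears the ester group and C3 is a methylene end.

B: Which bonds change?

A: C4-C3 forms, and C3-C6 becomes a single bond. What happens here is an addition of a carbon radical to an alkene that bears an acceptor group.

B: What would one expect from the structures alone?

A: The forecaster reasoned that C4 would be a reactive, nucleophilic radical and that the ester group would lower the acceptor orbital of the alkene. It expected a clearly exothermic step and an early transition state with a long forming bond. It also thought that the groups next to C4 would hinder the approach. The forecaster argued that contacts between the substrate and the acrylate might be partly lost at the reactive geometry, and that this would add to the barrier.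

B: What does the transition state look like?

A: The computed structure has C4-C3 at 2.33 Å at the transition state, alongside C3-C6 measuring 1.35 Å at the saddle point. The forecast of 2.30 Å for C4-C3 came out 0.03 Å too short.

B: And the two sides of it?

A: The reactant side shows C3-C6 at 1.32 Å at the path's reactant end. The product side shows C3-C6 measuring 1.48 Å at the product end, alongside C4-C3 measuring 1.54 Å at the path's end.

B: How high is the climb?

A: The neural network potential OrbMol v2 provided both energies and geometries. Gas-phase electronic energy is meant, counted from the two partners' complex. The computation gives a barrier that comes to 5.3 kcal/mol. The blind guess of 8.0 kcal/mol for the barrier turned out 2.7 kcal/mol too high. The start is one located arrangement of the partners, in one conformer, which need not be the lowest.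

B: Where does the step land?

A: The computed balance is a reaction energy of -25.0 kcal/mol from the first minimum to the last. The potential was trained to match ωB97M-V in def2-TZVPD.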